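What is the barrier of the step `c1c(-c2c[c:8]([O:6][CH2:11][CH:7]=[CH2:1])[cH:5][c:10](C(N3CC(=O)Nc4c3cccc4)=O)[cH:2]2)cccc1>>c1cccc(c1)C1=C[C:8]([C@H:5]([C:10](=[CH:2]1)C(=O)N1CC(Nc2ccccc21)=O)[CH2:1][CH:7]=[CH2:11])=[O:6]`, and what are the lengths of C1-C5 and C11-O6 at its transition state?

The forecaster saw only the structures and the bonds that change, and it saw no number of the calculation. As drawn, the step is the Claisen rearrangement of an allyl aryl ether. In the reactant, O6 joins the ring carbon C8 to the allyl group through C11, and C5 is a ring carbon bearing hydrogen between C8 and C10. The same ring carries a phenyl group and, on C10, an amide carbonyl group. In the product, C5 carries the allyl group through C1, and O6 is a carbonyl oxygen on C8. C1-C5 forms and C11-O6 breaks. As drawn in the product, O6-C8, C7-C11 and C10-C2 rise to double bonds, while C1-C7, C8-C5 and C5-C10 drop to single bonds.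

The forecaster pictured one concerted shift of the allyl group from O6 to C5. It reasoned that the main cost would be the loss of the aromatic ring. The forecaster reasoned that the amide carbonyl group on C10 would lower the barrier, and it judged that the neighbouring amide would offset part of that gain. The forecaster pictured a somewhat dissociative transition state. The forecaster expected C11-O6 to be stretched and C1-C5 to remain the longer of the two bonds there. It reasoned that bond formation at an aromatic carbon would be less advanced than cleavage of the weak allylic ether bond.

Now the calculation. Structures and energies rest on a neural network potential named OrbMol v2. Numbers mean gas-phase electronic energy, counted from the reactant-side minimum. The step as drawn has a reaction energy of 9.0 kcal/mol between the minima at either end. For the saddle point, the calculation returns a barrier that comes to 38.5 kcal/mol. The blind guess of 35.5 kcal/mol for the barrier proved 3.0 kcal/mol too low. A single initial conformer stands behind the barrier.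

What do the bonds look like at the transition state? The Wiberg bond orders stem from GFN2-xTB. The two bonds that form and break appear as C1-C5 with a bond order of 0.36 at the saddle and C11-O6 with a bond order of 0.34. The ring around C5 shows C8-C5 with a bond order of 1.20, C5-C10 with a bond order of 1.22 and C10-C2 with a bond order of 1.56. The carbon bearing the oxygen shows O6-C8 with a bond order of 1.42. The allyl group shows C7-C11 with a bond order of 1.48 and C1-C7 with a bond order of 1.45.

The two lengths asked for remain. The new bond stands as C1-C5 measuring 1.56 Å in the path's last minimum and as C1-C5 measuring 2.14 Å at the transition state. The forecast of 2.30 Å for C1-C5 proved 0.16 Å too long. The bond that breaks stands as C11-O6 measuring 1.42 Å in the path's first minimum and as C11-O6 measuring 2.05 Å at the transition state. The guess of 2.15 Å for C11-O6 was 0.10 Å too long. The potential imitates ωB97M-V/def2-TZVPD. The energy of the saddle point was lowered by three tenths of a kcal/mol, to agree with DFT on steps of this kind.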